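`COC(=O)O[C:8]1=[CH:1][CH:3]=[CH:9][C@:2]1(C)[CH:4]=O`

The reactant is built on a five-membered carbon ring. Its one saturated ring carbon, C2, carries a methyl group and a formyl group whose carbon is C4. The neighbouring ring carbon C8 carries the oxygen of a methyl carbonate group and stands in a double bond to C1, while a second ring double bond joins C3 and C9. The step to be read is `COC(=O)O[C:8]1=[CH:1][CH:3]=[CH:9][C@:2]1(C)[CH:4]=O>>COC(=O)O[C@@:8]1([CH:4]=O)[CH:1]=[CH:3][CH:9]=[C:2]1C`. The step drawn here, read from left to right, is a [1,5]-sigmatropic shift of an acyl group around a cyclopentadiene ring. As drawn, C4-C2 breaks and C4-C8 forms. C2-C9 rises to a double bond and C8-C1 drops to a single bond, while C1-C3 rises to a double bond and C3-C9 drops to a single bond.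

From these structures the forecaster expected the formyl group to be a good migrator. The forecaster reasoned that its carbonyl carbon could accept electron density from the ring during the shift. It expected the methyl group on C2 to help push the formyl group away. It also expected the carbonate oxygen to make C8 electron rich and so help the accepting end, but that premise is mistaken, since such an oxygen enriches C1 and C9 rather than the carbon that bears it. The forecaster concluded that these features would ease the shift. For the overall balance, the forecaster reasoned that two effects would oppose each other. The carbonate oxygen should lose its conjugation with the diene, while the product should gain a more substituted double bond at C2. The forecaster expected the product to lie very close to the reactant and marginally above it.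

For what follows, the level is ωB97M-V/def2-TZVP//B3LYP-D3(BJ)/def2-SVP in the gas phase, the energies are given in electronic energy and a barrier is counted from the reactant at its lowest located minimum, unless something else is named. The climb to the saddle point comes to a barrier of 15.5 kcal/mol at ωB97M-V/def2-TZVP//B3LYP-D3(BJ)/def2-SVP in the gas phase, in electronic energy, above the reactant at its lowest located minimum. The blind forecast of 22.0 kcal/mol for the barrier in electronic energy above the reactant at its lowest located minimum at ωB97M-V/def2-TZVP//B3LYP-D3(BJ)/def2-SVP in the gas phase was 6.5 kcal/mol too high.

The same saddle point can be quoted in other kinds of energy. The first addition brings a barrier of 14.4 kcal/mol at ωB97M-V/def2-TZVP//B3LYP-D3(BJ)/def2-SVP in the gas phase, in electronic energy with zero-point energy, above the reactant at its lowest located minimum. Next stands a barrier of 14.1 kcal/mol at ωB97M-V/def2-TZVP//B3LYP-D3(BJ)/def2-SVP in the gas phase, in enthalpy, above the reactant at its lowest located minimum. Then comes a barrier of 15.2 kcal/mol at ωB97M-V/def2-TZVP//B3LYP-D3(BJ)/def2-SVP in the gas phase, in free energy (harmonic, 1 atm), above the reactant at its lowest located minimum. The treatment of low modes after Grimme places the entropy of each vibration between that of a harmonic oscillator and that of a free rotor, closer to the rotor the softer the vibration, while zero-point energy and enthalpy stay harmonic. That treatment gives a barrier of 14.9 kcal/mol at ωB97M-V/def2-TZVP//B3LYP-D3(BJ)/def2-SVP in the gas phase, in free energy (low modes after Grimme, 1 atm), above the reactant at its lowest located minimum. The other standard state gives a barrier of 15.2 kcal/mol at ωB97M-V/def2-TZVP//B3LYP-D3(BJ)/def2-SVP in the gas phase, in free energy (harmonic, 1 M), above the reactant at its lowest located minimum. Its counterpart with the treated low modes is a barrier of 14.9 kcal/mol at ωB97M-V/def2-TZVP//B3LYP-D3(BJ)/def2-SVP in the gas phase, in free energy (low modes after Grimme, 1 M), above the reactant at its lowest located minimum.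

Now the level of theory: with the saddle point and the minima on both sides kept as optimised at B3LYP-D3(BJ)/def2-SVP, the barrier in electronic energy above the reactant at its lowest located minimum in the gas phase comes to 15.2 kcal/mol at B3LYP-D3(BJ)/def2-SVP, 15.4 kcal/mol at B3LYP/6-31G(d), 15.9 kcal/mol at ωB97X-D/def2-TZVP and 15.5 kcal/mol at ωB97M-V/def2-TZVP. Set against B3LYP-D3(BJ)/def2-SVP, B3LYP/6-31G(d)//B3LYP-D3(BJ)/def2-SVP moves the barrier, counted from the reactant at its lowest located minimum, by 0.2 kcal/mol: the two values count as about the same; both barriers are in electronic energy in the gas phase. Set against B3LYP-D3(BJ)/def2-SVP, ωB97X-D/def2-TZVP//B3LYP-D3(BJ)/def2-SVP moves the barrier, counted from the reactant at its lowest located minimum, by 0.7 kcal/mol: the two values count as about the same; both barriers are in electronic energy in the gas phase.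

The step ends at the product. The calculation finds a 0.3 kcal/mol reaction energy at ωB97M-V/def2-TZVP//B3LYP-D3(BJ)/def2-SVP in the gas phase, in electronic energy, between the reactant and the product, each at its lowest located minimum. The path itself has a -0.3 kcal/mol reaction energy at ωB97M-V/def2-TZVP//B3LYP-D3(BJ)/def2-SVP in the gas phase, in electronic energy, between the minima at the two ends of the path. It also has a 0.4 kcal/mol reaction energy at B3LYP-D3(BJ)/def2-SVP in the gas phase, in electronic energy, between the minima at the two ends of the path. For the balance between the two ends, the blind forecast of 1.0 kcal/mol for the reaction energy in electronic energy between the reactant and the product, each at its lowest located minimum at ωB97M-V/def2-TZVP//B3LYP-D3(BJ)/def2-SVP in the gas phase was 0.7 kcal/mol too high, which counts as a hit.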